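`CC(=O)[C:1]#[N+:9][O-:3].CC(=O)[C:5]#[CH:4]`

Study notes for this step. Both partners carry an acetyl group, and in each the carbonyl carbon of that group is bonded straight to a reacting carbon: C1 in the one partner, C5 in the other. The reaction as drawn: `CC(=O)[C:1]#[N+:9][O-:3].CC(=O)[C:5]#[CH:4]>>CC(=O)[c:1]1[n:9][o:3][c:5](C(C)=O)[cH:4]1`. The step drawn here, read from left to right, is a 1,3-dipolar cycloaddition of a nitrile oxide to an alkyne.

Start with the nitrile oxide. C1 bears the acetyl group and has a triple bond to N9. N9 has the formal positive charge and a single bond to O3, which has the formal negative charge. The chain that reacts is C1-N9-O3, and its two ends are C1 and O3.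

Now the alkyne. It is a terminal one: C4 bears a hydrogen, C5 bears the acetyl group, and a triple bond joins the two carbons. No bond inside either acetyl group changes as drawn.

Two bonds form. C1-C4 joins the carbon end of the nitrile oxide to the hydrogen-bearing carbon of the alkyne, and O3-C5 joins the oxygen end to the acetyl-bearing carbon. Note the pairing as drawn: the oxygen ends up on the carbon that has the acetyl group. C1-N9 and C4-C5, drawn as triple bonds in the reactants, are ring bonds in the product.

What is new in the product is a five-membered ring of three carbons, one nitrogen and one oxygen, with the nitrogen and oxygen bonded to each other. In it C1 and C5 each bear an acetyl group, C4 bears its hydrogen, and neither N9 nor O3 has a formal charge.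

The geometries come from B3LYP-D3(BJ)/def2-SVP; the barriers, electronic energies in the gas phase, count from the separated molecules. The barrier of this step: 8.2 kcal/mol at B3LYP/def2-SVP; 2.7 kcal/mol at B3LYP-D3(BJ)/def2-SVP; the move, -5.5 kcal/mol. The 111 steps of its class computed alike show -6.8 kcal/mol in the median for that change, eight of ten between -8.5 kcal/mol and -5.2 kcal/mol: this step lies inside that span. Add the class's median to a barrier at B3LYP/def2-SVP: in eight of ten or more of these steps the sum lay within 1.7 kcal/mol of the barrier at B3LYP-D3(BJ)/def2-SVP; on a next step of the class allow for as much. On this step itself 8.2 kcal/mol with the median added gives 1.4 kcal/mol, 1.3 kcal/mol from the 2.7 kcal/mol at B3LYP-D3(BJ)/def2-SVP: within that allowance; taken as it is, the barrier at B3LYP/def2-SVP misses that at B3LYP-D3(BJ)/def2-SVP by 5.5 kcal/mol; this step is one of the 111 steps counted.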